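`COC(OC)[C@H](C)[c:8]1[n:6][s:4][c:3](=O)[o:7]1>>COC(OC)[C@H](C)[C:8]#[N+:6][S-:4].O=[C:3]=[O:7]`

`COC(=O)[C@@H](C)[c:8]1[n:6][s:4][c:3](=O)[o:7]1>>COC(=O)[C@@H](C)[C:8]#[N+:6][S-:4].O=[C:3]=[O:7]`

Each of the two reactions drawn here, read from left to right, is a loss of carbon dioxide from a 1,3,4-oxathiazol-2-one to a nitrile sulfide.

The one change between the structures is a side-chain group: in the dimethoxymethyl member it is a carbon with a hydrogen and two methoxy groups, and in the methoxycarbonyl member it is a carbon with a carbonyl oxygen and one methoxy group. Each reactant is a five-membered ring with one side chain. Going round the ring, the atoms are C8, N6, S4, C3 and O7, with O7 closing back onto C8, and C3 also carries a carbonyl oxygen outside the ring. The side chain starts at C8 with an unlabelled carbon bearing a hydrogen and a methyl group, and the changed group hangs on that same carbon. That places the group on the atom next to C8, off the reacting atoms themselves. For both members, C8-O7 breaks and S4-C3 breaks; two bonds break and none forms. One product is carbon dioxide, built from C3, O7 and the carbonyl oxygen, with C3-O7 drawn double. The other product is the nitrile sulfide, which keeps the side chain intact: C8-N6 is drawn triple, N6 has a formal plus charge and S4 a formal minus charge.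

Gaps of 1.0 kcal/mol or less are left uncalled; either member's barrier starts from the reactant at its lowest located minimum; the energies at both levels rest on the geometries optimised at B3LYP-D3(BJ)/def2-SVP; electronic energy and the gas phase apply to every barrier here. At M06-2X/def2-TZVP the barrier is 36.4 kcal/mol for the dimethoxymethyl member and 40.4 kcal/mol for the methoxycarbonyl member: the two lie 4.0 kcal/mol apart, and the dimethoxymethyl member has the lower barrier. At ωB97M-V/def2-TZVP one finds a barrier of 37.4 kcal/mol for the dimethoxymethyl member and of 41.5 kcal/mol for the methoxycarbonyl member; the gap is 4.1 kcal/mol, and the lower barrier is the dimethoxymethyl member's. With the change of level the dimethoxymethyl member's barrier moves by +1.0 kcal/mol and the methoxycarbonyl member's by +1.1 kcal/mol; taken as the methoxycarbonyl member's barrier less the dimethoxymethyl member's, the gap is +4.0 kcal/mol at M06-2X/def2-TZVP and +4.1 kcal/mol at ωB97M-V/def2-TZVP, a move of 0.1 kcal/mol. For the 189 pairs counted in this class, which 157 reactions make up, the sizes of the moves have these medians: 1.1 kcal/mol for a barrier, 0.1 kcal/mol for a gap; for eight of ten gaps the move is 0.3 kcal/mol or less; among the 97 pairs with a called gap at M06-2X/def2-TZVP the order is the same at ωB97M-V/def2-TZVP for 96, the other way round for none and too close to call for 1; this pair is one of those counted. For a further pair of this class, the gap at M06-2X/def2-TZVP stands for the gap at ωB97M-V/def2-TZVP, give or take 0.3 kcal/mol in eight cases of ten; a barrier by itself moves by 1.1 kcal/mol in the median, at least twice as far as a gap (0.1 kcal/mol); what is counted is what the change of level does to a pair's gap, not the error of either level. With 0.1 kcal/mol, the move of this pair's gap lies within the allowance of 0.3 kcal/mol; the dimethoxymethyl member has the lower barrier at M06-2X/def2-TZVP and at ωB97M-V/def2-TZVP alike: the order holds.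

How often such an estimate holds was counted on some computed cases of the class; for further cases it may hold less often.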